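The diene `[CH2:3]=[CH:9][C:8](=[CH2:2])F` carries a fluorine on the inner carbon C8, while its ends C2 and C3 are plain methylene groups. The quinone `O=C1[CH:7]=[CH:6]C(=O)C(Br)=C1` has two ring alkenes. One bears the bromine. The other, C6-C7, bears only hydrogens, and each of its carbons sits next to a carbonyl group.

Which bonds must change? C3-C6 forms and C2-C7 forms, which closes a new six-membered ring fused to the quinone ring. C3-C9 drops to a single bond, C8-C2 drops to a single bond, and C6-C7 drops to a single bond. C9-C8 rises to a double bond. The product is `O=C1C=C(Br)C(=O)[C@@H]2CC=C(F)C[C@H]12`, and the path treated is the exo one.

How high would the climb be? The forecaster reasoned that both carbonyl groups pull electron density from the ring alkenes, and that the bromine pulls further. It reasoned that the fluorine should change the diene only a little. The barrier was expected to be brought down by the quinone and pushed up somewhat by the need to bring the diene into its cisoid shape.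

How much energy would be released? The forecaster argued that trading two pi bonds for two sigma bonds should pay well. It thought that the quinone would give up some conjugation.

A convention comes before any energy: unless something else is named, an energy here is an electronic energy at ωB97M-V/def2-TZVP on geometries from B3LYP-D3(BJ)/def2-SVP in the gas phase, and a barrier is counted from the separated molecules. The saddle point stands at a barrier of 17.0 kcal/mol in electronic energy above the separated molecules at ωB97M-V/def2-TZVP//B3LYP-D3(BJ)/def2-SVP in the gas phase. The blind forecast of 17.0 kcal/mol for the barrier in electronic energy above the separated molecules at ωB97M-V/def2-TZVP//B3LYP-D3(BJ)/def2-SVP in the gas phase is exactly the calculated value and counts as a hit.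

For the product side the calculation gives a -45.1 kcal/mol reaction energy in electronic energy between the separate, relaxed molecules of the two sides at ωB97M-V/def2-TZVP//B3LYP-D3(BJ)/def2-SVP in the gas phase. On this energy, the blind forecast of -31.0 kcal/mol for the reaction energy in electronic energy between the separate, relaxed molecules of the two sides at ωB97M-V/def2-TZVP//B3LYP-D3(BJ)/def2-SVP in the gas phase lies 14.1 kcal/mol over the calculated value.

What does the kind of energy do to the barrier? Zero-point energy is the vibrational energy that a molecule keeps even in its lowest state. With it included, the computed value is a barrier of 18.4 kcal/mol in electronic energy with zero-point energy above the separated molecules at ωB97M-V/def2-TZVP//B3LYP-D3(BJ)/def2-SVP in the gas phase. The enthalpy version is a barrier of 17.8 kcal/mol in enthalpy above the separated molecules at ωB97M-V/def2-TZVP//B3LYP-D3(BJ)/def2-SVP in the gas phase. The next kind brings a barrier of 31.7 kcal/mol in free energy (harmonic, 1 atm) above the separated molecules at ωB97M-V/def2-TZVP//B3LYP-D3(BJ)/def2-SVP in the gas phase. With the other standard state one finds a barrier of 29.8 kcal/mol in free energy (harmonic, 1 M) above the separated molecules at ωB97M-V/def2-TZVP//B3LYP-D3(BJ)/def2-SVP in the gas phase. Treating the low modes differently leads to a barrier of 30.5 kcal/mol in free energy (low modes after Grimme, 1 M) above the separated molecules at ωB97M-V/def2-TZVP//B3LYP-D3(BJ)/def2-SVP in the gas phase.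

From where is the count taken? The two partners can form a complex ahead of the saddle point, and from there the same saddle point has a barrier of 20.9 kcal/mol in electronic energy above the complex of the two partners at ωB97M-V/def2-TZVP//B3LYP-D3(BJ)/def2-SVP in the gas phase.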